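I start with what is drawn. The reactant is `C/[C:1](N)=[C:5](/O)[C:3](=[O:9])[C:6]#N`. C1 carries a methyl group and an amino group. C5 carries a hydroxyl group. C3 is a carbonyl carbon, bonded to O9 and to the cyano carbon C6. The product is `C[C@:1](N)([C:6]#N)[C:5](O)=[C:3]=[O:9]`. There the cyano group sits on C1, and C5, C3 and O9 make up a ketene unit.

Now the bonds. C1-C6 forms. C3-C6 breaks. C5-C1 drops to a single bond. C5-C3 rises to a double bond. The reacting atoms C1, C5, C3 and C6 close a ring of four atoms at the transition state. The cyano group has to cross from one end of a three-carbon chain to the other.

What would one expect from the structures alone? The forecaster reasoned that the amino group would push electron density toward C5 and leave C1 electrophilic. It thought that the cyano group should leave the acyl carbon readily, since the departing fragment could carry negative charge. The forecaster pictured the old bond stretching first, and it reasoned that the cyano carbon would then swing across to C1. The forecaster assumed a single passage over one saddle, since a separated ion pair was thought to be no stable stop. The forecaster argued that a four-centre shift with charge separation should be costly. It also expected the transition state to lie toward the product side.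

I commit to that picture and walk the path. Conventions come before any value: what follows is electronic energy at B3LYP-D3(BJ)/def2-SVP in the gas phase wherever nothing else is named, with each barrier counted from the minimum at the reactant end of the path. Also, bond orders are Wiberg bond orders in the IAO basis and charges are IAO charges.

I look at the cyano carbon at the reactant end of the stretch, where the question is how it stands between C3 and C1. The calculation finds that at 2% of the stretch of the path in which the bonds change the electronic energy at B3LYP-D3(BJ)/def2-SVP in the gas phase is 41.6 kcal/mol above the minimum at the reactant end of the path, with C1-C6 at 2.44 Å (bond order 0.04), C3-C6 at 1.52 Å (0.94).

Next I want the top. Where along the stretch does it sit? In the computed path, the transition state comes at 56% of the stretch of the path in which the bonds change. The climb to it comes out as a barrier of 63.2 kcal/mol in electronic energy above the minimum at the reactant end of the path at B3LYP-D3(BJ)/def2-SVP in the gas phase. A second level on the same geometry gives a barrier of 61.9 kcal/mol in electronic energy above the minimum at the reactant end of the path at ωB97M-V/def2-TZVP//B3LYP-D3(BJ)/def2-SVP in the gas phase. On the height, the blind forecast of 40.0 kcal/mol for the barrier in electronic energy above the minimum at the reactant end of the path at B3LYP-D3(BJ)/def2-SVP in the gas phase came out 23.2 kcal/mol too low.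

Now the position of that saddle. The blind forecast that the transition state would be late does not hold: judged by how far the bond changes have come, the transition state is central.

What about the sequence of the two bonds to C6? I check where each one stands in its own change. For the bond that goes, C3-C6 reaches half of its change at 51% of the stretch of the path in which the bonds change. For the bond that comes, C1-C6 reaches half of its change at 60% of that stretch. As to the sequence, the blind forecast that C3-C6 would change before C1-C6 along the path has the numbers leaning in its favour: they put C3-C6 ahead, though not by enough on every measure for a firm call.

I move on past the saddle. The thing to look at is again C6 and its two partners. On the product side, at 76% of the stretch of the path in which the bonds change the electronic energy at B3LYP-D3(BJ)/def2-SVP in the gas phase is 55.9 kcal/mol above the minimum at the reactant end of the path, with C1-C6 at 1.73 Å (bond order 0.73), C3-C6 at 2.13 Å (0.17).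

One question remains: does the path pause anywhere between the two ends? Regarding the shape of the path, the blind forecast that the path would run in one stage holds: the path has a single stage.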